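`C/[C:2](=N/[C:7](C)=[CH:9]/C)[O:3]N`

Let us draw the ring in which the bonds change: C2, O3, C9 and C7, four reacting atoms that close into a ring at the saddle point. We start from `C/[C:2](=N/[C:7](C)=[CH:9]/C)[O:3]N`. In it O3 hangs on C2, C2 is doubly bonded to nitrogen, that nitrogen carries C7, and C7 is doubly bonded to C9.

Now we read the product, `C[C:2]1=N[C:7]1(C)[CH:9](C)[O:3]N`. O3, still carrying its amino group, has left C2 and sits on C9. So C2-O3 breaks and C9-O3 forms. C2 finds a partner in C7, so C2-C7 forms, and C7-C9 drops to a single bond. C2, the nitrogen and C7 then make up a three-membered ring in the drawn product, with the double bond between C2 and nitrogen kept.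

The saddle point and the minima on either side of it were optimised at B3LYP-D3(BJ)/def2-SVP. Every other level enters as a single point on those structures.

That leaves us with questions. How high is the climb to this saddle point? How far does the number differ when we change the level? What does each of the three other levels do to it?

Before any energy goes on the board, we fix our convention: the level is B3LYP-D3(BJ)/def2-SVP in the gas phase and the energies are given in electronic energy, unless something else is named; a barrier is counted from the minimum at the reactant end of the path.

We take the shifts one at a time, and we begin with the level closest in name to the geometry's own. Set against B3LYP-D3(BJ)/def2-SVP, B3LYP/def2-SVP//B3LYP-D3(BJ)/def2-SVP raises the barrier, counted from the minimum at the reactant end of the path, by 1.2 kcal/mol, both in electronic energy in the gas phase.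

Next we go to the triple-zeta single points. Set against B3LYP-D3(BJ)/def2-SVP, M06-2X/def2-TZVP//B3LYP-D3(BJ)/def2-SVP raises the barrier, counted from the minimum at the reactant end of the path, by 4.2 kcal/mol, both in electronic energy in the gas phase.

Then the remaining level. Set against B3LYP-D3(BJ)/def2-SVP, ωB97M-V/def2-TZVP//B3LYP-D3(BJ)/def2-SVP raises the barrier, counted from the minimum at the reactant end of the path, by 1.9 kcal/mol, both in electronic energy in the gas phase.

Now we write the barriers themselves on the board, one under the other, in that same order of levels. For the migration of O3 and the ring closure, with the saddle point and the minima on both sides kept as optimised at B3LYP-D3(BJ)/def2-SVP, the barrier in electronic energy above the minimum at the reactant end of the path in the gas phase comes to 82.4 kcal/mol at B3LYP-D3(BJ)/def2-SVP, 83.6 kcal/mol at B3LYP/def2-SVP, 86.6 kcal/mol at M06-2X/def2-TZVP and 84.3 kcal/mol at ωB97M-V/def2-TZVP.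

What about the two ends of the path? At the geometry's own level the calculation finds a 24.3 kcal/mol reaction energy in electronic energy between the minima at the two ends of the path at B3LYP-D3(BJ)/def2-SVP in the gas phase. Beside it we write a 25.9 kcal/mol reaction energy in electronic energy between the minima at the two ends of the path at B3LYP/def2-SVP//B3LYP-D3(BJ)/def2-SVP in the gas phase. The third line holds a 19.7 kcal/mol reaction energy in electronic energy between the minima at the two ends of the path at M06-2X/def2-TZVP//B3LYP-D3(BJ)/def2-SVP in the gas phase. The bottom line of our board is a 20.4 kcal/mol reaction energy in electronic energy between the minima at the two ends of the path at ωB97M-V/def2-TZVP//B3LYP-D3(BJ)/def2-SVP in the gas phase.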